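Look with me at the reactant, `C[C@@H:3]1OC(=O)[NH:4][CH2:7]1`, and read what sits around the reacting atoms. C3 is a ring carbon that carries a methyl group and the ring oxygen, and that oxygen leads on to the carbonyl carbon. C7 is the ring methylene carbon next to it, bonded to C3 on one side and to N4 on the other. N4 carries a hydrogen of its own and is joined to the same carbonyl carbon. H7 is one of the hydrogens on C7.

Now the product, `C[CH2:3]OC(=O)[NH+:4]=[CH-:7]`. What has happened? C3-C7 breaks, so the ring is open. C7-H7 breaks and C3-H7 forms, so the hydrogen has moved over to the neighbouring carbon, which is now the methylene carbon of an ethyl group on oxygen. As drawn, C7 keeps one hydrogen and a formal negative charge, N4 has a formal positive charge, and C7-N4 rises to a double bond. Which atoms take part at the saddle point? C3, C7 and H7, and there they form a ring of three atoms.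

The saddle point and the minima on both sides of it were optimised at B3LYP-D3(BJ)/def2-SVP, and every other level is a single point on those geometries. Before the energies, one convention: what follows is electronic energy at B3LYP-D3(BJ)/def2-SVP in the gas phase wherever nothing else is named, with each barrier counted from the minimum at the reactant end of the path.

How high is the barrier at the geometry's own level, and how high at the two other functionals? The calculation gives this: with the saddle point and the minima on both sides kept as optimised at B3LYP-D3(BJ)/def2-SVP, the barrier in electronic energy above the minimum at the reactant end of the path in the gas phase comes to 93.6 kcal/mol at M06-2X/def2-TZVP, 93.1 kcal/mol at ωB97M-V/def2-TZVP and 90.4 kcal/mol at B3LYP-D3(BJ)/def2-SVP.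

How much does the number move from one level to the next? Take the first of the two functionals: going from B3LYP-D3(BJ)/def2-SVP to M06-2X/def2-TZVP//B3LYP-D3(BJ)/def2-SVP, in electronic energy in the gas phase, raises the barrier, counted from the minimum at the reactant end of the path, by 3.2 kcal/mol. For the step as a whole, the same functional gives a reaction energy of 70.9 kcal/mol in electronic energy between the minima at the two ends of the path at M06-2X/def2-TZVP//B3LYP-D3(BJ)/def2-SVP in the gas phase.

Then the second functional: going from B3LYP-D3(BJ)/def2-SVP to ωB97M-V/def2-TZVP//B3LYP-D3(BJ)/def2-SVP, in electronic energy in the gas phase, raises the barrier, counted from the minimum at the reactant end of the path, by 2.7 kcal/mol. Here the calculation gives a reaction energy of 71.0 kcal/mol in electronic energy between the minima at the two ends of the path at ωB97M-V/def2-TZVP//B3LYP-D3(BJ)/def2-SVP in the gas phase.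

And what stands beside these two at the level of the geometries? There the calculation gives a reaction energy of 71.1 kcal/mol in electronic energy between the minima at the two ends of the path at B3LYP-D3(BJ)/def2-SVP in the gas phase.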